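Bonds to make and break, by label, in `C[C:8](C)=[C:6](N)[N:3](N)[C:7](N)=O>>C[C:8](C)([C:7](N)=O)/[C:6](N)=[N:3]/N`: C7-C8 forms and N3-C7 breaks. The steps classed with this one are steps that start from one molecule, taken from two public data sets and computed anew; they share one pattern of bonds with it: a carbon-carbon bond forms, a carbon-nitrogen bond breaks, a carbon-nitrogen single bond becomes a double bond and a carbon-carbon double bond becomes a single bond. The class takes in which changing bonds share an atom and leaves out all else in a structure; in size the members go up to 10 non-hydrogen atoms.

The reactant is a neutral open-chain molecule built on one carbon-carbon double bond, C6-C8. C8, at one end of that double bond, bears two methyl groups. C6, at the other end, bears an amino group and N3. N3 is a nitrogen bonded to three heavy atoms: C6, C7 and the nitrogen of a second amino group. C7 is a carbonyl carbon bearing its oxygen, a third amino group and N3, which makes it the carbon of a urea. The four reacting atoms make up one chain, C7, N3, C6, C8, and C7 and C8 are three bonds apart in the reactant.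

With C7 bonded to C8 in place of N3, C6-C8 drops to a single bond and N3-C6 rises to a double bond. The product is an isomer of the reactant. C8 in it is a carbon with four carbon neighbours: the two methyl groups, C6 and C7. C7 is the carbonyl carbon of a primary amide. C6 bears C8, its amino group and the double bond to N3, and N3 carries only C6 and its amino group. At the saddle point C8, C6, N3 and C7 form a ring of four atoms.

The two barriers are taken from the minimum at the reactant end of the path; one level serves throughout, B3LYP-D3(BJ)/def2-SVP, for geometries and harmonic frequencies too; free energies are for an ideal gas at 1 atm, 298.15 K; in this class one molecule passes through the saddle point. The Gibbs free energy of activation is the electronic barrier plus the changes in zero-point energy and thermal enthalpy, plus the entropy term, which is minus the temperature times the change in entropy. -1.2 kcal/mol: that is the correction of this step, whose barrier is 49.5 kcal/mol in electronic energy and 48.3 kcal/mol in free energy. Counted over 194 of the class's steps, the correction has a median of -1.7 kcal/mol; the middle four fifths reach from -3.4 kcal/mol to -0.6 kcal/mol; the step told here lies inside that range. With 1.7 kcal/mol taken off, the electronic barrier met the barrier in free energy within 1.7 kcal/mol in at least four of five counted steps; the same serves for a further step of the class. Here: 49.5 kcal/mol less 1.7 kcal/mol leaves 47.8 kcal/mol, against 48.3 kcal/mol computed: 0.5 kcal/mol apart, inside the margin.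

How often such an estimate holds was counted on some computed cases of the class; for further cases it may hold less often.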